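Student: In the step `Fc1c(F)c(F)c([C:5]#[CH:2])c(F)c1F.C[S:8][OH:3]>>C[S@:8](/[CH:2]=[CH:5]/c1c(F)c(F)c(F)c(F)c1F)=[O:3]`, what do people mean by "the barrier", when one saddle point can be quoted as several different numbers?

Tutor: Begin with the bonds that have to be made and broken. C5-H3 forms, C2-S8 forms, and O3-H3 breaks. Read the structures atom by atom. In the sulfenic acid, S8 carries a methyl group and O3, and O3 carries H3. In the alkyne, C2 is the terminal carbon with its own hydrogen, and C5 carries the ring with five fluorine atoms. In the drawn product, S8 keeps O3, now through a double bond, and sits on C2, the former H3 sits on C5, and C2 and C5 are joined by a double bond. S8 and H3 stand on the same side of the C2-C5 double bond, and S8 and the ring stand on opposite sides.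

The step drawn here, read from left to right, is a syn addition of a sulfenic acid to an alkyne over five centres, giving the vinyl sulfoxide.

Now your question can be taken apart. How high does the saddle point lie above the two molecules? Does that height change when the same geometries are given another method for the energy? And what happens to it inside a continuum solvent?

The level is ωB97M-V/def2-TZVP//B3LYP-D3(BJ)/def2-SVP in the gas phase, the energies are given in electronic energy and a barrier is counted from the separated molecules, unless something else is named. For this saddle point the calculation gives an 11.3 kcal/mol barrier at ωB97M-V/def2-TZVP//B3LYP-D3(BJ)/def2-SVP in the gas phase, in electronic energy, above the separated molecules.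

Next, hold the geometries fixed and swap only the method behind the energy. The barrier in electronic energy above the separated molecules in the gas phase, always with the saddle point and the minima on both sides as optimised at B3LYP-D3(BJ)/def2-SVP, comes to 6.0 kcal/mol at B3LYP-D3(BJ)/def2-SVP, 4.5 kcal/mol at PBE0-D3(BJ)/def2-TZVP, 14.0 kcal/mol at ωB97X-D/6-311+G(d,p), 10.4 kcal/mol at ωB97X-D/def2-SVP and 11.3 kcal/mol at ωB97M-V/def2-TZVP.

Each of those methods can also be set beside the one that optimised the geometries. Take them in turn. Here is the first comparison: going from B3LYP-D3(BJ)/def2-SVP to PBE0-D3(BJ)/def2-TZVP//B3LYP-D3(BJ)/def2-SVP, in electronic energy in the gas phase, lowers the barrier, counted from the separated molecules, by 1.5 kcal/mol. The second runs like this: going from B3LYP-D3(BJ)/def2-SVP to ωB97X-D/6-311+G(d,p)//B3LYP-D3(BJ)/def2-SVP, in electronic energy in the gas phase, raises the barrier, counted from the separated molecules, by 8.0 kcal/mol. In the third, going from B3LYP-D3(BJ)/def2-SVP to ωB97X-D/def2-SVP//B3LYP-D3(BJ)/def2-SVP, in electronic energy in the gas phase, raises the barrier, counted from the separated molecules, by 4.4 kcal/mol.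

Now surround the molecules with a continuum, using four settings, one at a time. With the first, going from the gas phase to a conductor-like polarizable continuum model of acetonitrile at B3LYP-D3(BJ)/def2-SVP, in electronic energy, raises the barrier, counted from the separated molecules, by 2.5 kcal/mol. With the second, going from the gas phase to the SMD (solvation model based on density) continuum model of acetonitrile at B3LYP-D3(BJ)/def2-SVP, in electronic energy, raises the barrier, counted from the separated molecules, by 2.0 kcal/mol. With the third, going from the gas phase to a conductor-like polarizable continuum model of toluene at B3LYP-D3(BJ)/def2-SVP, in electronic energy, raises the barrier, counted from the separated molecules, by 1.5 kcal/mol. With the fourth, going from the gas phase to the SMD (solvation model based on density) continuum model of toluene at B3LYP-D3(BJ)/def2-SVP, in electronic energy, moves the barrier, counted from the separated molecules, by 0.9 kcal/mol: the two values count as about the same.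

Where does the step lead? The path ends with a -20.6 kcal/mol reaction energy at B3LYP-D3(BJ)/def2-SVP in the gas phase, in electronic energy, between the minima at the two ends of the path. It also shows a -27.7 kcal/mol reaction energy at ωB97M-V/def2-TZVP//B3LYP-D3(BJ)/def2-SVP in the gas phase, in electronic energy, between the minima at the two ends of the path.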